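The bonds to be made and broken can be read from the drawing: `C[N+:1]([C-:4](c1ccco1)[CH:2]=[CH2:3])=[CH2:5]>>C[N:1]1[C:4](c2ccco2)=[CH:2][CH2:3][CH2:5]1`. As drawn, from left to right, this step is a 1,5-electrocyclisation of a C-vinyl azomethine ylide.

C5-C3 is the one new bond, and it forms between the two carbon ends of an open chain that runs C5, N1, C4, C2, C3. C5 is the methylene end of the double bond to nitrogen, and C3 is the methylene end of the vinyl group. No bond in the drawing comes apart completely: the other changes are changes of order. N1-C5 drops to a single bond. C2-C3 drops to a single bond. C4-C2 rises to a double bond.

The reactant carries two formal charges on neighbouring atoms, a plus on N1 and a minus on C4. N1 bears a methyl group, the double bond to C5 and a single bond to C4. C4 is bonded to N1, to the vinyl group through C2, and to a furan ring, attached at the ring carbon next to the ring oxygen. C2 bears one hydrogen, while C3 and C5 bear two each. The furan ring and the methyl group carry no reacting labels, and their own bonds stay as drawn.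

The product is neutral, and what is new in it is a five-membered ring of N1, C4, C2, C3 and C5, closed by C5-C3. C4 now bears the furan ring and a double bond to C2 inside that ring, and N1 keeps its methyl group.

The geometries come from B3LYP-D3(BJ)/def2-SVP; the barriers, electronic energies in the gas phase, count from the reactant at its lowest located minimum. -1.9 kcal/mol: by so much this step's barrier moves from B3LYP-D3(BJ)/def2-SVP, 11.8 kcal/mol, to ωB97M-V/def2-TZVP, 9.9 kcal/mol. Among the 93 steps of its class computed alike the median move is -1.6 kcal/mol; between -1.9 kcal/mol and -0.6 kcal/mol lie eight of ten: this step lies at the lower edge of that span. The barrier at B3LYP-D3(BJ)/def2-SVP with the class's median added came within 1.0 kcal/mol of the barrier at ωB97M-V/def2-TZVP in eight of ten or more of these steps: allow for as much on a next step of the class. This step's own sum, 10.2 kcal/mol, misses its barrier at ωB97M-V/def2-TZVP by 0.3 kcal/mol: within the allowance; taken as it is, the barrier at B3LYP-D3(BJ)/def2-SVP misses that at ωB97M-V/def2-TZVP by 1.9 kcal/mol; this step is itself among the 93 steps counted.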